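On the left of `C[S@:6](=[O:1])[S:4][CH:2](c1ccco1)c1ccco1>>C[S:6][OH:1].c1coc([C:2](c2ccco2)=[S:4])c1`, C2 carries two furan rings and one hydrogen, H2, and its fourth bond runs to the sulfur S4. As drawn, from left to right, this step is a syn elimination of a thiosulfinate over five centres, giving a thiocarbonyl compound and a sulfenic acid.

Each furan ring is joined to C2 through the ring carbon next to its oxygen. S4 has two neighbours, C2 and S6, and the two sulfurs form the link between the two halves of the reactant. S6 carries a methyl group, S4 and a double bond to the oxygen O1, and it is drawn as a stereocentre with a defined configuration. No formal charge is drawn on any atom. O1 has S6 as its one neighbour, and three bonds separate it from C2 along the chain through the two sulfurs.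

H2 has to pass from carbon to oxygen: H2-C2 breaks and H2-O1 forms. S4-S6 breaks, and this cut gives two separate molecules. C2-S4 rises to a double bond, and S6-O1 drops to a single bond. At the saddle point, the reacting atoms H2, C2, S4, S6 and O1 form a ring of five atoms.

In the product `[S:4]=[C:2](c1ccco1)c1ccco1`, C2 bears the two furan rings and S4 and nothing else, and S4 is the terminal atom. In the product `C[S:6][OH:1]`, S6 bears the methyl group and O1 and is no longer a stereocentre, while O1 bears the former H2.

In this class one molecule passes through the saddle point; its barriers here are measured from the reactant at its lowest located minimum, at B3LYP-D3(BJ)/def2-SVP, on that level's own geometries and harmonic frequencies, the gas ideal at 1 atm, 298.15 K. Three terms lead from the electronic barrier to the free energy of activation: zero-point energy, thermal enthalpy, and minus the temperature times the entropy, each as a change. In free energy the barrier of this step reads 8.3 kcal/mol, in electronic energy 11.2 kcal/mol: they differ by the correction, -2.9 kcal/mol. Among 96 steps of this class the correction runs from -4.1 kcal/mol to -2.8 kcal/mol in four cases of five, with -3.2 kcal/mol as its median; the step told here lies inside that range. The electronic barrier of a further step, lowered by 3.2 kcal/mol, estimates the barrier in free energy; the margin, 0.9 kcal/mol, was enough for at least four in five counted steps. 11.2 kcal/mol less 3.2 kcal/mol leaves 8.0 kcal/mol; computed: 8.3 kcal/mol; the gap, 0.3 kcal/mol, lies inside the margin. Oxidised sulfur needs a larger basis than def2-SVP. This step's electronic barrier is better taken from ωB97M-V/def2-TZVP, which on the same geometries gives 23.4 kcal/mol.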